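Two bonds form and one breaks in `C[C:5]#[CH:2].C1CCC([S:7][OH:1])C1>>C[C:5](=[CH2:2])[S@:7](C1CCCC1)=[O:1]`: C2-H1 and C5-S7 form, and O1-H1 breaks. H1 leaves O1 for C2, and S7 attaches to C5, the carbon that bears the methyl group. O1 stays on S7 in the drawing, and O1-S7 goes from single to double. C2-C5 is drawn triple on the left and double on the right. The five-membered carbon ring appears unchanged on both sides. The step drawn here, read from left to right, is a syn addition of a sulfenic acid to an alkyne over five centres, giving the vinyl sulfoxide.

The step passes through one saddle point. How high does that saddle point stand? From which starting point is its height counted, and how far does the number move when the energies are taken at other levels on the same geometries?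

A height needs a convention: energies are given in electronic energy at ωB97M-V/def2-TZVP//B3LYP-D3(BJ)/def2-SVP in the gas phase and a barrier is counted from the separated molecules, unless something else is named. The calculation gives a barrier of 13.7 kcal/mol at ωB97M-V/def2-TZVP//B3LYP-D3(BJ)/def2-SVP in the gas phase, in electronic energy, above the separated molecules. That number belongs to one starting point. The same saddle point also stands at a barrier of 19.9 kcal/mol at ωB97M-V/def2-TZVP//B3LYP-D3(BJ)/def2-SVP in the gas phase, in electronic energy, above the complex of the two partners.

The distance between the two zeros is a quantity in its own right. Counted from the complex of the two partners the barrier in electronic energy at B3LYP-D3(BJ)/def2-SVP in the gas phase is 8.8 kcal/mol higher than counted from the separated molecules. The depth of the complex is no sharp number here: in a double-zeta basis close partners borrow each other's basis functions, and that lowers both the complex and the transition state by a few kcal/mol against the separated molecules.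

The next thing to vary is the level of theory. The structures now stay fixed, and only the energies evaluated on them change. From the separated molecules again, with the saddle point and the minima on both sides kept as optimised at B3LYP-D3(BJ)/def2-SVP, the barrier in electronic energy above the separated molecules in the gas phase comes to 7.5 kcal/mol at B3LYP-D3(BJ)/def2-SVP, 7.3 kcal/mol at B3LYP-D3(BJ)/6-31G(d), 13.1 kcal/mol at M06-2X/6-31G(d) and 13.7 kcal/mol at ωB97M-V/def2-TZVP. Two comparisons with the level of the geometries follow from this series. The first stays within one functional: with B3LYP-D3(BJ)/def2-SVP as the reference, B3LYP-D3(BJ)/6-31G(d)//B3LYP-D3(BJ)/def2-SVP moves the barrier, counted from the separated molecules, by no more than 0.2 kcal/mol, in electronic energy in the gas phase: the two values count as about the same. The second leaves that functional: with B3LYP-D3(BJ)/def2-SVP as the reference, M06-2X/6-31G(d)//B3LYP-D3(BJ)/def2-SVP gives a barrier, counted from the separated molecules, that is 5.6 kcal/mol higher, in electronic energy in the gas phase.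

Where does the step lead? On the right stands the vinyl sulfoxide `[CH2:2]=[C:5](C)[S@@:7](=[O:1])C1CCCC1`, with its new bonds to C2 and C5 in place. The step has a reaction energy of -22.5 kcal/mol at ωB97M-V/def2-TZVP//B3LYP-D3(BJ)/def2-SVP in the gas phase, in electronic energy, between the minima at the two ends of the path. The step shows a reaction energy of -16.9 kcal/mol at B3LYP-D3(BJ)/def2-SVP in the gas phase, in electronic energy, between the minima at the two ends of the path.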